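Let us put the reactant on the board, `C[C:4](/[CH:6]=[N:1]\N)=[C:7](\C)N`, and read off what sits where. C7 carries a methyl group and an amino group and is drawn with a double bond to C4. C4 carries a methyl group of its own and a single bond to C6. C6 holds one hydrogen and is drawn with a double bond to N1, and N1 bears a further amino group. So we have a chain of four reacting atoms, C7, C4, C6 and N1, with two double bonds in it. The product is `C[C@@:4]12[N:1](N)[C@@H:6]1[C@:7]2(C)N`. In it C7-C6 forms and C4-N1 forms. C7-C4 drops to a single bond, and C6-N1 drops to a single bond. No bond breaks as drawn. The product has two three-membered rings that share the bond between C4 and C6, and the reacting atoms form a ring of four atoms at the transition state.

What would one expect from the drawing alone? The forecaster reasoned that two small fused rings with nothing to pay for them should make the product costly, so that the transition state should come late. It expected a large barrier, since the chain would give up its conjugation and both amino groups would give up their push into it. The forecaster mistook C7 for the nucleophilic end, which in the enamine double bond is C4, and judged C6 to be the electrophilic carbon, so it expected the C7-C6 pair to close while N1 would wait. It thought that no intermediate should appear, and that both bonds would form in one continuous motion.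

Now we walk the path. A word on conventions: barriers are counted from the minimum at the reactant end of the path; unless something else is named they are given in electronic energy, in the gas phase, at B3LYP-D3(BJ)/def2-SVP. And for the bonds, bond orders are Wiberg bond orders in the IAO basis and charges are IAO charges.

We begin at the reactant end of the stretch and look at the two gaps that must close. There, 1% into the stretch of the path in which the bonds change, the electronic energy at B3LYP-D3(BJ)/def2-SVP in the gas phase stands at 36.5 kcal/mol above the minimum at the reactant end of the path; C7-C6 is 2.27 Å long (bond order 0.06), C4-N1 is 2.52 Å long (0.09).

Next we ask where the top of the hill lies. According to the calculation, the transition state lies at 70% of the stretch of the path in which the bonds change. On its character, the blind forecast that the transition state would be late holds: judged by how far the bond changes have come, the transition state is late.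

How high is that top? The calculation gives a barrier of 90.5 kcal/mol in electronic energy above the minimum at the reactant end of the path at B3LYP-D3(BJ)/def2-SVP in the gas phase. On the same geometries a second treatment gives a barrier of 87.3 kcal/mol in electronic energy above the minimum at the reactant end of the path at ωB97M-V/def2-TZVP//B3LYP-D3(BJ)/def2-SVP in the gas phase. On the height, the blind forecast of 60.0 kcal/mol for the barrier in electronic energy above the minimum at the reactant end of the path at B3LYP-D3(BJ)/def2-SVP in the gas phase came out 30.5 kcal/mol too low.

Which of the two gaps closes when? The calculation says that C7-C6 is half changed at 34% of the stretch of the path in which the bonds change, and that C4-N1 is half changed at 78% of that stretch. On the sequence, the blind forecast that C7-C6 would change before C4-N1 along the path holds: along the path C4-N1 lags behind C7-C6.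

Is there a resting place anywhere on the way? On that question, the forecast that the path would run in one stage holds: the path runs in one stage.

What remains is the product end, where we look again at the same two contacts and at the energy: 98% into the stretch of the path in which the bonds change, the electronic energy at B3LYP-D3(BJ)/def2-SVP in the gas phase stands at 66.9 kcal/mol above the minimum at the reactant end of the path; C7-C6 is 1.51 Å long (bond order 0.93), C4-N1 is 1.59 Å long (0.87).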